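`C[C:4](=[CH2:7])[CH-:9][N+:5](C)=[CH2:6]`

A: The one bond that has to be made is C6-C7, and the drawing breaks none outright: `C[C:4](=[CH2:7])[CH-:9][N+:5](C)=[CH2:6]>>C[C:4]1=[CH:9][N:5](C)[CH2:6][CH2:7]1`.
B: Then read me the left side. What links C6 to C7 there?
A: A chain of five atoms: C7, C4, C9, N5, C6. C7 is a methylene end, double-bonded to C4, which bears a methyl group. C9 carries one hydrogen and the formal negative charge. N5 bears the second methyl group and the formal positive charge, and it is double-bonded to C6, the other methylene end.
B: And the right side?
A: The two ends of that chain are joined, so a ring closes. The product is a five-membered ring with one nitrogen, and both formal charges are gone. As drawn, C4-C7 drops to a single bond, N5-C6 drops to a single bond, and C9-C4 rises to a double bond.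
B: Which groups does the drawing leave in place?
A: The two methyl groups stay where they are, on C4 and N5.
B: Give the step its name.
A: The step drawn here, read from left to right, is a 1,5-electrocyclisation of a C-vinyl azomethine ylide.
B: What do we measure it with?
A: Throughout, the level is B3LYP-D3(BJ)/def2-SVP in the gas phase and the energies are given in electronic energy, unless something else is named; a barrier is counted from the minimum at the reactant end of the path. Bond orders are Wiberg bond orders in the IAO basis.
B: Take the two methylene ends, C6 and C7. Where do they stand on the climb?
A: On the climb, at 26% of the stretch of the path in which the bonds change the electronic energy at B3LYP-D3(BJ)/def2-SVP in the gas phase is 9.7 kcal/mol above the minimum at the reactant end of the path, with C6-C7 at 2.62 Å (bond order 0.32).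
B: Where does the transition state lie?
A: The transition state lies at 38% of the stretch of the path in which the bonds change.
B: How high is it?
A: The saddle point costs a 10.8 kcal/mol barrier in electronic energy above the minimum at the reactant end of the path at B3LYP-D3(BJ)/def2-SVP in the gas phase. Beside it stands a 10.4 kcal/mol barrier in electronic energy above the minimum at the reactant end of the path at ωB97M-V/def2-TZVP//B3LYP-D3(BJ)/def2-SVP in the gas phase.
B: How far has the bond change come at that saddle point?
A: Judged by how far the bond change has come at the transition state, 33% (under 40% early, over 60% late), the transition state is early; the per cent of the stretch says where it lies on the way, which is another measure. Along the path the bonds change in one stage.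
B: At what place on the stretch does C6-C7 pass its midpoint?
A: C6-C7 reaches half of its change at 51% of the stretch of the path in which the bonds change.
B: Keep going toward the ring. What does C6-C7 look like further on?
A: Look again at C6-C7: at 77% of the stretch of the path in which the bonds change the electronic energy at B3LYP-D3(BJ)/def2-SVP in the gas phase is 7.1 kcal/mol below the minimum at the reactant end of the path, with C6-C7 at 1.99 Å (bond order 0.86). At 77% of that stretch the path is not yet at its end: the energy there lies 32.0 kcal/mol above the minimum at the product end of the path. The step has a -39.1 kcal/mol reaction energy in electronic energy between the minima at the two ends of the path at B3LYP-D3(BJ)/def2-SVP in the gas phase.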